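`O=[C:4]1[CH2:7][C@:9](c2ccccc2)(c2ccccc2F)[O:8]1>>O=[C:4]=[O:8].Fc1ccccc1[C:9](c1ccccc1)=[CH2:7]`

`N#Cc1ccc([C@@:9]2(c3ccccc3)[CH2:7][C:4](=O)[O:8]2)cc1>>N#Cc1ccc([C:9](c2ccccc2)=[CH2:7])cc1.O=[C:4]=[O:8]`

Each of the two reactions drawn here, read from left to right, is a loss of carbon dioxide from a beta-lactone ([2+2] cycloreversion to an alkene).

One aryl group on C9 is the single change between the two structures: a 2-fluorophenyl group in the 2-fluorophenyl member, a 4-cyanophenyl group in the 4-cyanophenyl member. Each starting material is a lactone with a four-membered ring. Going round that ring in both members, C4 is the carbonyl carbon, C7 a methylene carbon, C9 a carbon with no hydrogen, carrying a phenyl group beside the changed aryl group, and O8 the ring oxygen, which closes back onto C4.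

Read from left to right, both reactions break the same two bonds, C7-C4 and C9-O8. C7-C9 rises to a double bond, and O8-C4 rises to a double bond. The changed aryl group is attached directly to C9, an atom that gives up its bond to O8. In the 2-fluorophenyl member, the fluorine stands on the ring carbon next to the one attached to C9. In the 4-cyanophenyl member, the cyano group stands on the ring carbon directly across from the one attached to C9. C4, O8 and the carbonyl oxygen make up carbon dioxide, the same molecule from both members. The other product is an alkene: C9 keeps its two aryl groups, and C7 is the methylene end of the double bond.

The kind of energy and the level stay the same throughout: electronic energy, at B3LYP-D3(BJ)/def2-SVP; which barrier is the lower is said only for gaps over 1.0 kcal/mol; one set of geometries, from the gas phase, serves both media; a barrier means, for both members, the height above the reactant at its lowest located minimum.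

The 2-fluorophenyl member's barrier stands at 29.7 kcal/mol and the 4-cyanophenyl member's at 28.5 kcal/mol in the gas phase; the 4-cyanophenyl member's is the lower by 1.2 kcal/mol.

In a conductor-like polarizable continuum model of acetonitrile the calculation gives 22.5 kcal/mol for the 2-fluorophenyl member and 22.6 kcal/mol for the 4-cyanophenyl member: 0.1 kcal/mol apart, and so too close to call.

Between the gas phase and the conductor-like model of acetonitrile the two barriers move by -7.2 kcal/mol (the 2-fluorophenyl member) and -5.9 kcal/mol (the 4-cyanophenyl member); taken as the 4-cyanophenyl member's barrier less the 2-fluorophenyl member's, the gap is -1.2 kcal/mol in the gas phase and +0.1 kcal/mol in the conductor-like model of acetonitrile, a move of 1.3 kcal/mol.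

With 196 pairs of 106 reactions of this class counted, a single barrier moves by a median of 4.3 kcal/mol, the gap of a pair by a median of 1.4 kcal/mol, signs left aside; eight of ten gaps keep within 3.1 kcal/mol; counted over the 151 pairs whose gap is called in the gas phase: the same order in the conductor-like model of acetonitrile in 140, the other order in none, too close to call in 11; this pair is among those counted.

If a further pair of this class is in question, take the gap in the gas phase as the estimate of the gap in the conductor-like model of acetonitrile, usually to within 3.1 kcal/mol; a barrier by itself moves by 4.3 kcal/mol in the median, at least twice as far as a gap (1.4 kcal/mol); the 3.1 kcal/mol comes from the spread of the gaps' moves and holds nothing of the error of the continuum model.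

The gap of this pair moves by 1.3 kcal/mol, which lies within the 3.1 kcal/mol of eight in ten; and the order that is called in the gas phase cannot be called in the conductor-like model of acetonitrile.

How often such an estimate holds was counted on some computed cases of the class; for further cases it may hold less often.

Outside that comparison, on the same geometries, the more reliable ωB97M-V/def2-TZVP gives gas-phase barriers of 36.8 kcal/mol for the 2-fluorophenyl member and 36.1 kcal/mol for the 4-cyanophenyl member.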